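Which bonds have to change in `c1c[n:8][c:4]([N:9]=[N+:3]=[N-:1])cc1C1OCCO1>>c1c[n:8]2[n:1][n:3][n:9][c:4]2cc1C1OCCO1`? You make one, N8-N1, and you break none. C4-N9 gains double-bond character. What do you see on the left? The chain N9, N3, N1 hangs on C4, and C4 is bonded to the ring nitrogen N8, so joining N1 to N8 closes a ring. Count its atoms in the product: N8, N1, N3, N9 and C4, a ring of five, fused to the six-membered ring. The ring with two oxygens stands as drawn on both sides. The step drawn here, read from left to right, is an azide-tetrazole ring closure.

Where was the geometry found? The saddle point and the minima on both sides were optimised at B3LYP-D3(BJ)/def2-SVP, and every other level here is a single point on those geometries. So what do you want to know? How high is the barrier at each level, what is the reaction energy at each level, and how far does each number differ from one level to the next? The level is B3LYP-D3(BJ)/def2-SVP in the gas phase and the energies are given in electronic energy, unless something else is named; a barrier is counted from the reactant at its lowest located minimum.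

Start with the geometry's own level, where the calculation gives a 20.4 kcal/mol barrier in electronic energy above the reactant at its lowest located minimum at B3LYP-D3(BJ)/def2-SVP in the gas phase. Now take the first of the single-point levels, which comes to a 19.8 kcal/mol barrier in electronic energy above the reactant at its lowest located minimum at PBE0-D3(BJ)/def2-TZVP//B3LYP-D3(BJ)/def2-SVP in the gas phase. And the remaining level? Its single points yield a 21.8 kcal/mol barrier in electronic energy above the reactant at its lowest located minimum at ωB97X-D/def2-SVP//B3LYP-D3(BJ)/def2-SVP in the gas phase.

Now look at the two ends of the step, with the ring open on one side and closed on the other. What lies between them? The geometry's own level has a 0.7 kcal/mol reaction energy in electronic energy between the separate, relaxed molecules of the two sides at B3LYP-D3(BJ)/def2-SVP in the gas phase. Next in the same order stands a -4.9 kcal/mol reaction energy in electronic energy between the separate, relaxed molecules of the two sides at PBE0-D3(BJ)/def2-TZVP//B3LYP-D3(BJ)/def2-SVP in the gas phase. The remaining level brings a -3.4 kcal/mol reaction energy in electronic energy between the separate, relaxed molecules of the two sides at ωB97X-D/def2-SVP//B3LYP-D3(BJ)/def2-SVP in the gas phase.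

Now return to the barrier and hold each single-point level against the geometry's own, in the order you have just used. Going from B3LYP-D3(BJ)/def2-SVP to PBE0-D3(BJ)/def2-TZVP//B3LYP-D3(BJ)/def2-SVP, in electronic energy in the gas phase, moves the barrier, counted from the reactant at its lowest located minimum, by 0.6 kcal/mol, which counts as about the same. Going from B3LYP-D3(BJ)/def2-SVP to ωB97X-D/def2-SVP//B3LYP-D3(BJ)/def2-SVP, in electronic energy in the gas phase, raises the barrier, counted from the reactant at its lowest located minimum, by 1.4 kcal/mol.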